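In the azide `C=C[N:1]=[N+:3]=[N-:9]` an ethenyl group sits on N1, the nitrogen at one end of a chain of three nitrogen atoms. N3 stands in the middle of that chain with a formal positive charge, and N9 stands at its free end with a formal negative charge and no substituent. In the alkyne `COB(OC)[C:7]#[CH:4]` a boron atom bearing two methoxy groups sits on C7, and C4, at the other end of the triple bond, carries a hydrogen atom. The ethenyl group has a carbon-carbon double bond of its own, and that bond is drawn unchanged in the product. The reaction as drawn is `C=C[N:1]=[N+:3]=[N-:9].COB(OC)[C:7]#[CH:4]>>C=C[n:1]1[n:3][n:9][c:7](B(OC)OC)[cH:4]1`. The step drawn here, read from left to right, is a 1,3-dipolar cycloaddition of an azide to an alkyne. Two bonds form in this step. N1-C4 joins the substituted end of the azide to the hydrogen-bearing carbon of the alkyne, and N9-C7 joins the free end of the azide to the boron-bearing carbon. These two new bonds close the three nitrogen atoms and the two alkyne carbons into one ring. The product `C=C[n:1]1[cH:4][c:7](B(OC)OC)[n:9][n:3]1` is a triazole, a five-membered ring with the atoms in the order N1, N3, N9, C7, C4. Three links among the reacting atoms remain as bonds of that ring: N1-N3 and N3-N9 from the azide, and C4-C7 from the alkyne, where it is drawn as a triple bond. The drawn ring carries no formal charge on any atom. The ethenyl group remains on N1, the boron atom with its two methoxy groups remains on C7, and the hydrogen atom remains on C4. C4 thus stands between the two substituted ring atoms, N1 and C7, while N3 and N9 carry no substituent. N3 is the neighbour of N1, and N9 is the neighbour of C7. Nothing leaves in this step: every atom of the two reactants stands in the product. At the saddle point the reacting atoms form a ring of five atoms. A bond's progress is the share made of its change in Wiberg bond order from end to end of the path; the energies, electronic, in the gas phase, at B3LYP-D3(BJ)/def2-SVP, count from the complex of the two partners. 18.3 kcal/mol up to the saddle point, -62.9 kcal/mol from end to end of the path. The saddle point in numbers: N1-C4 2.09 Å (bond order 0.32) and N9-C7 2.26 Å (bond order 0.28). The 145 steps of its class, computed alike, have a median of 22% for how far the two forming bonds have come at the saddle point, and eight of ten lie between 21% and 24%; here it is 23% on the mean: this step lies at the upper edge of that span. Halved at the median of their reaction energies, -66.6 kcal/mol, these steps show a median of 21% at the saddle points of the more downhill half and of 22% in the other half: in this class the two halves do not part clearly; this step is of the less downhill half. Three classes, computed alike and ordered by their median reaction energies, each with that median and, behind it, the median of how far the bonds have come at its saddle points: this step's own class, 145 steps: -66.6 kcal/mol, 22%; 97 steps of the kind a transfer of two hydrogens from an amine borane to a carbonyl group: -15.3 kcal/mol, 38%; 509 steps of the kind a Cope rearrangement: -2.0 kcal/mol, 49%.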